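We begin with the ring of five atoms in which the bonds change, and we write the cyanomethyl member on the board: `[CH:6]#[N+:5][NH-:9].N#CC[C:2]1=[CH:8]CCCC1>>N#CC[C@@:2]12CCCC[C@@H:8]1[NH:9][N:5]=[CH:6]2`. Three atoms of that ring, C6, N5 and N9, come from `[CH:6]#[N+:5][NH-:9]`, and two, C2 and C8, come from the carbocycle `N#CC[C:2]1=[CH:8]CCCC1`. In the ethoxycarbonyl member, `CCOC(=O)[C:2]1=[CH:8]CCCC1` takes the place of that carbocycle, and `[CH:6]#[N+:5][NH-:9]` stays on the board as it is. Two bonds form, C6-C2 and N9-C8, and C2-C8 drops to a single bond.

Now let us put a finger on the one thing we have changed: the group on C2. C2 gains a bond in this step, and the varied group sits directly on that reacting atom. In the cyanomethyl member, a methylene stands between C2 and the cyano group; in the ethoxycarbonyl member, the carbonyl carbon is bonded to C2 itself.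

That leaves us some questions for the board. What does the swap do to the barrier? Does the bond forming at the carbon that carries the group, C6-C2, come along differently from N9-C8? Where does each member end up?

We take the barrier now. Energies are given in electronic energy at ωB97M-V/def2-TZVP//B3LYP-D3(BJ)/def2-SVP in the gas phase and a barrier is counted from the separated molecules, unless something else is named. With that agreed, going from the cyanomethyl member to the ethoxycarbonyl member lowers the barrier in electronic energy above the separated molecules at ωB97M-V/def2-TZVP//B3LYP-D3(BJ)/def2-SVP in the gas phase by 2.2 kcal/mol, from 9.9 kcal/mol to 7.7 kcal/mol.

Next we look at each transition state in turn. By bond order is meant the Wiberg bond order in the IAO basis, at B3LYP-D3(BJ)/def2-SVP. We ask about C6-C2, the bond at the substituted carbon, and then about N9-C8 at the other end of the opening double bond. How far has each come in the cyanomethyl member? At the transition state of the cyanomethyl member, C6-C2 and N9-C8 are about equally far along. And in the ethoxycarbonyl member? At the transition state of the ethoxycarbonyl member, N9-C8 and C6-C2 are about equally far along.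

Where on the path do these two saddle points lie? The transition state is early in both members. Setting the members side by side, the two members are about the same in the mean share of their change in bond order that the two forming bonds have made, the share of its change in bond order that C6-C2 has made, the share of its change in bond order that N9-C8 has made and the synchronicity, all at the transition state.

Let us move to the end of the path. Both products carry a new five-membered ring fused to the six-membered one, with N5 double bonded to C6. How do the two steps compare in energy? The reaction energy in electronic energy between the separate, relaxed molecules of the two sides at ωB97M-V/def2-TZVP//B3LYP-D3(BJ)/def2-SVP in the gas phase for the cyanomethyl member, -67.4 kcal/mol, is lower than that for the ethoxycarbonyl member, -65.8 kcal/mol.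

One more line goes on the board, the pair of barriers at the level of the geometries: the barrier in electronic energy above the separated molecules at B3LYP-D3(BJ)/def2-SVP in the gas phase for the ethoxycarbonyl member, 4.2 kcal/mol, is lower than that for the cyanomethyl member, 5.8 kcal/mol.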